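Looking at the structures, the forecaster thought of the azo bridge before anything else. The step as drawn is `CS[C@H]1C[C@H:9]2[CH:5]=[N:2][C@:7]1(C)[N:3]=[N:4]2>>CS[C@H]1C[CH:9]=[CH:5][N:2]=[C:7]1C.[N:4]#[N:3]`. As drawn, from left to right, this step is a retro-Diels-Alder loss of dinitrogen from the bicyclic adduct of an azine and an alkene.

The reactant is bicyclic, and its azo bridge sits in a six-membered ring. That ring is made of C7, N2, C5, C9, N4 and N3, with a double bond between N3 and N4 and another between C5 and N2. The second ring runs from C7 through the carbon with the methylthio group and a ring methylene to C9. C7 also carries a methyl group. On the right of the arrow, C7-N3 and N4-C9 are gone: two bonds break, and N3 and N4 leave as dinitrogen. The organic product is a single six-membered ring. Along it, C9, C5, N2 and C7 stand in a row. C9-C5 rises to a double bond, C7-N2 rises to a double bond, N3-N4 rises to a triple bond, and C5-N2 drops to a single bond.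

The forecaster reasoned that the loss of nitrogen from such a ring should be easy. The forecaster thought that the compact, bent bridge should lower the barrier further. The two breaking bonds were thought to be unequal. The forecaster argued that substitution at C7 and conjugation with N2 should help that carbon as its bond loosens. To the forecaster, C9 was a secondary carbon, and N4-C9 should lag. The forecaster expected C7-N3 to be the more advanced bond and to be stretched further than N4-C9 at the saddle point. The forecaster reasoned that the large driving force should put the saddle point roughly midway along the path, so it should be called central.

Now for the calculation, beginning with the energy. For all that comes, barriers are counted from the minimum at the reactant end of the path; unless something else is named they are given in electronic energy, in the gas phase, at ωB97M-V/def2-TZVP//B3LYP-D3(BJ)/def2-SVP. The calculation gives a 9.4 kcal/mol barrier in electronic energy above the minimum at the reactant end of the path at ωB97M-V/def2-TZVP//B3LYP-D3(BJ)/def2-SVP in the gas phase. The blind forecast of 24.0 kcal/mol for the barrier in electronic energy above the minimum at the reactant end of the path at ωB97M-V/def2-TZVP//B3LYP-D3(BJ)/def2-SVP in the gas phase was 14.6 kcal/mol too high. Across the step as a whole comes a -38.1 kcal/mol reaction energy in electronic energy between the minima at the two ends of the path at ωB97M-V/def2-TZVP//B3LYP-D3(BJ)/def2-SVP in the gas phase.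

Then the two bonds that have to go. The optimised geometries have C7-N3 at 1.53 Å at the reactant end of the path and C7-N3 at 1.81 Å at the transition state. The forecast of 2.30 Å for C7-N3 was 0.49 Å too long. On the C9 side, the computed structures have N4-C9 at 1.51 Å at the reactant end of the path and N4-C9 at 1.81 Å at the transition state. The forecast of 2.00 Å for N4-C9 was 0.19 Å too long. Set side by side, C7-N3 at the transition state, 1.81 Å, and N4-C9, 1.81 Å, are about the same.

Lengths tell only part of the story, and bond orders say how far each bond has come; here the charges are IAO charges and the bond orders are of Wiberg's kind, in the IAO basis, at B3LYP-D3(BJ)/def2-SVP. For the two breaking bonds, the bond order of C7-N3 at the transition state, 0.57, and that of N4-C9, 0.59, are about the same. Next to these stand C7-N2 with a bond order of 1.24 at the transition state, C9-C5 with a bond order of 1.23 and N3-N4 with a bond order of 2.31. The imine link comes with C5-N2 with a bond order of 1.59. Following the whole path, along the path the bonds change in one stage, and along the path C7-N3 and N4-C9 change together. The computed saddle point has a synchronicity of 0.99 at the transition state. C7-N3 and N4-C9 are about equally far along at the transition state. In figures, C7-N3 has covered 37% of the way to its product bond order at the transition state, and N4-C9 has covered 36% of the way to its product bond order. The two breaking bonds have made 37% of their change in bond order on average. As for where the saddle point sits on the path, the blind forecast that the transition state would be central does not hold: the saddle point is early.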